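How much does this step cost, and what do the reacting bonds look like at its transition state? The step as drawn is `c1(C)noc(c1CCOc1cc2c([C@H]([C@H](CC)[C:2](=O)[O-:9])CC2)cc1)C.C[CH2:6][Br:3]>>[C:2]([C@H]([C@@H]1CCc2cc(ccc12)OCCc1c(onc1C)C)CC)(=O)[O:9][CH2:6]C.[Br-:3]`.

The drawing shows a substitution of halide by a carboxylate.

Reading the structures, one bond forms and one breaks, both at the same carbon: O9-C6 forms, and C6-Br3 breaks. O9 is one of the two oxygens on C2, and it carries the negative charge as drawn. C6 is the methylene carbon of the bromoethane, holding a methyl group and Br3. The carbon next to C2 bears an ethyl group, a hydrogen and a ring carbon. That ring has five members and is fused to a benzene ring, and an ether chain on the benzene ring ends in a dimethyl isoxazole.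

How long are the two reacting bonds at the saddle point? The calculation finds lengths of 2.10 Å for O9-C6 and 2.45 Å for C6-Br3 at the saddle point. Beside these stand C6-Br3 measuring 1.99 Å at the reactant end of the path and O9-C6 measuring 1.45 Å in the path's last minimum.

How far has each bond changed in that structure? To read this, note that charges and Wiberg bond orders stem from GFN2-xTB. The forming bond shows an O9-C6 bond order of 0.30 at the transition state, and the breaking bond a C6-Br3 bond order of 0.52. And what of the bond between O9 and its own carbon? The optimised structure shows a C2-O9 bond order of 1.40.

Which partner gives up charge? The substrate has given up charge at the saddle point, and the bromoethane has taken up charge at the saddle point.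

That leaves the cost. A neural network potential named OrbMol v2 yielded the energies and geometries.

For the energy, gas-phase free energy (low modes after Grimme, 1 atm and 298 K) is meant, counted from the complex of the two partners, if nothing else is said.

The step comes out with a 13.8 kcal/mol barrier. The barrier rests on a single initial conformer. The potential was fitted to ωB97M-V/def2-TZVPD.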